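In `CC(C)O[c:3]1[n:1][n:9][cH:7][n:11][n:6]1.CO[C:4]#[CH:8]>>CO[C:4]1=[CH:8][C@H:7]2[N:9]=[N:1][C@:3]1(OC(C)C)[N:6]=[N:11]2`, an isopropoxy group sits on C3 of the six-membered ring and a hydrogen sits on C7, the ring's other carbon. The remaining ring atoms, N1, N9, N11 and N6, are all nitrogen. The alkyne `[CH:8]#[C:4]OC` bears a methoxy group on C4 and a hydrogen on C8. As drawn, from left to right, this step is a Diels-Alder reaction of an azine with an alkyne. In the azine `CC(C)O[c:3]1[n:1][n:9][cH:7][n:11][n:6]1`, C3 and C7 are separated by two nitrogen atoms on either side of the ring. These two carbons are the ones that take up the alkyne. C3-C4 forms between the carbon with the isopropoxy group and the carbon with the methoxy group, and C7-C8 forms between the two carbons that bear hydrogen. The triple bond C4-C8 drops to a double bond. C3-N1, C3-N6, N9-C7 and N11-C7 each drop to a single bond, and N1-N9 and N6-N11 each rise to a double bond. The product `CO[C:4]1=[CH:8][C@H:7]2[N:9]=[N:1][C@:3]1(OC(C)C)[N:6]=[N:11]2` is bicyclic, with C3 and C7 as bridgeheads linked by three bridges of two atoms each. C3 now bears the isopropoxy group beside N1, N6 and C4, and C7 bears its hydrogen beside N9, N11 and C8. Both barriers count from the separated molecules, at B3LYP-D3(BJ)/def2-SVP, with geometries and harmonic frequencies of that level, as ideal gases at 298.15 K and 1 atm each; in this class two molecules meet at the saddle point. To the electronic barrier are added the changes in zero-point energy and thermal enthalpy and the entropy term, which is minus the temperature times the change in entropy. This step's barrier goes from 11.6 kcal/mol in electronic energy to 26.3 kcal/mol in free energy: by +14.7 kcal/mol. The entropy term alone comes to +14.3 kcal/mol: at the saddle point two molecules move as one unit, and free motion has turned into vibration. +14.5 kcal/mol is the median correction over 182 of the class's steps, and +12.5 kcal/mol to +16.4 kcal/mol holds four in five of them; the step told here lies inside that range. Adding 14.5 kcal/mol to the electronic barrier of each of these steps gave the one in free energy to within 2.0 kcal/mol in at least four cases in five: the margin to keep. This step's own sum, 26.1 kcal/mol, misses the computed 26.3 kcal/mol by 0.2 kcal/mol: inside the margin.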